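Which bonds change between the labelled atoms in the step `C1CO[B:6]([CH2:2][CH:8]=[CH2:5])O1.C1COC([CH:4]=[O:3])O1>>C1COC([C@@H:4]([CH2:5][CH:8]=[CH2:2])[O:3][B:6]2OCCO2)O1`, and what does each reacting atom bear in the product?

In `C1CO[B:6]([CH2:2][CH:8]=[CH2:5])O1`, boron B6 sits in a five-membered ring with two oxygen atoms and two carbon atoms, and its remaining substituent is the methylene carbon C2. C2 is joined to C8, a carbon with one hydrogen, and C8 carries a double bond to the terminal methylene carbon C5. In `C1COC([CH:4]=[O:3])O1`, the carbonyl carbon C4 bears one hydrogen and the double-bonded oxygen O3. Its remaining neighbour belongs to a second five-membered ring, and that ring carbon stands between the two ring oxygen atoms. As drawn, from left to right, this step is an allylboration of an aldehyde.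

Two bonds form and one breaks. C5-C4 forms, joining the terminal alkene carbon to the carbonyl carbon. B6-O3 forms, joining boron to the carbonyl oxygen. C2-B6 breaks, which parts the carbon chain from boron. Three further bonds change order: C8-C2 rises to a double bond, C5-C8 drops to a single bond, and O3-C4 drops to a single bond. At the saddle point the reacting atoms B6, O3, C4, C5, C8 and C2 form a ring of six atoms, in a boat shape.

In the product, `C1COC([C@@H:4]([CH2:5][CH:8]=[CH2:2])[O:3][B:6]2OCCO2)O1`, C4 is a stereocentre bearing hydrogen, O3, C5 and the carbon between the two ring oxygen atoms. C5 is now a methylene inside the chain, C2 is the terminal methylene of the alkene, and B6 is bonded to three oxygen atoms: O3 and its two ring oxygen atoms.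

Counted from the complex of the two partners: electronic energies, gas phase, geometries from B3LYP-D3(BJ)/def2-SVP throughout. The two molecules first bind to a complex that lies 10.8 kcal/mol below them at B3LYP-D3(BJ)/def2-SVP; from the separated molecules the saddle point stands at 0.8 kcal/mol: the barriers here count from the complex, where the climb starts. One caution: in a basis of this size each partner borrows the other's basis functions once the two are close, which lowers the complex and the transition state by a few kcal/mol against the separated molecules (basis-set superposition). 11.6 kcal/mol at B3LYP-D3(BJ)/def2-SVP, 14.3 kcal/mol at B3LYP-D3(BJ)/def2-TZVP: this step's barrier moves by +2.7 kcal/mol between the two. The 112 steps of its class computed alike show +3.2 kcal/mol in the median for that change, eight of ten between +2.5 kcal/mol and +3.6 kcal/mol: this step lies inside that span. In eight of ten or more of these steps the class's median, added to the barrier at B3LYP-D3(BJ)/def2-SVP, gave the barrier at B3LYP-D3(BJ)/def2-TZVP to within 0.7 kcal/mol: on a next step of the class computed alike allow for that much. For this step too the sum came within the allowance: 14.8 kcal/mol, 0.5 kcal/mol from its barrier at B3LYP-D3(BJ)/def2-TZVP; with nothing added the two barriers lie 2.7 kcal/mol apart; this step is one of the 112 steps counted.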